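The reacting atoms and their neighbours can be read off the drawn reaction, `COC(=O)C[N+:9](=[CH2:7])[O-:8].COC[CH:1]=[CH2:4]>>COC[C@@H:1]1[O:8][N:9](CC(=O)OC)[CH2:7][CH2:4]1`. The methylene carbon C7 is double-bonded to N9, which also carries O8 and a methylene group with the ester group on it. N9 bears the positive formal charge and O8 the negative one. In the alkene, C4 is the unsubstituted methylene end and C1 bears the methoxymethyl group. Two new bonds are needed: C7-C4 forms between the two methylene ends, and O8-C1 forms at the carbon with the methoxymethyl group. C7-N9 drops to a single bond, and C4-C1 drops to a single bond. The atoms C1, O8, N9, C7 and C4 make up a five-membered ring in the product.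

As drawn, from left to right, this step is a 1,3-dipolar cycloaddition of a nitrone to an alkene.

The saddle point and the minima on both sides were optimised at B3LYP-D3(BJ)/def2-SVP, and every other level here is a single point on those structures. How high is the barrier at each level? What reaction energy does each level give? How far does each barrier lie from the value at the geometry's own level?

Unless the sentence names something else, read every energy as electronic energy at B3LYP-D3(BJ)/def2-SVP in the gas phase and every barrier as measured from the separated molecules. The geometry's own level gives a 2.1 kcal/mol barrier at B3LYP-D3(BJ)/def2-SVP in the gas phase, in electronic energy, above the separated molecules. Next comes a 1.5 kcal/mol barrier at B3LYP-D3(BJ)/6-31G(d)//B3LYP-D3(BJ)/def2-SVP in the gas phase, in electronic energy, above the separated molecules. The same single point also gives an 11.0 kcal/mol barrier at B3LYP-D3(BJ)/6-31G(d)//B3LYP-D3(BJ)/def2-SVP in the gas phase, in electronic energy, above the complex of the two partners. The depth of the complex is no sharp number here: in a double-zeta basis close partners borrow each other's basis functions, and that lowers both the complex and the transition state by a few kcal/mol against the separated molecules. Another single point assigns the saddle point a 4.2 kcal/mol barrier at M06-2X/6-31G(d)//B3LYP-D3(BJ)/def2-SVP in the gas phase, in electronic energy, above the separated molecules. The calculation then provides a 6.4 kcal/mol barrier at PBE0-D3(BJ)/def2-TZVP//B3LYP-D3(BJ)/def2-SVP in the gas phase, in electronic energy, above the separated molecules. The last two single points return a 9.2 kcal/mol barrier at ωB97M-V/def2-TZVP//B3LYP-D3(BJ)/def2-SVP in the gas phase, in electronic energy, above the separated molecules and an 8.5 kcal/mol barrier at ωB97X-D/6-311+G(d,p)//B3LYP-D3(BJ)/def2-SVP in the gas phase, in electronic energy, above the separated molecules.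

Now the reaction energies, in the same sequence of levels. The geometry's own level has a reaction energy of -37.7 kcal/mol at B3LYP-D3(BJ)/def2-SVP in the gas phase, in electronic energy, between the separate, relaxed molecules of the two sides. The single points begin with a reaction energy of -40.1 kcal/mol at B3LYP-D3(BJ)/6-31G(d)//B3LYP-D3(BJ)/def2-SVP in the gas phase, in electronic energy, between the separate, relaxed molecules of the two sides and a reaction energy of -47.8 kcal/mol at M06-2X/6-31G(d)//B3LYP-D3(BJ)/def2-SVP in the gas phase, in electronic energy, between the separate, relaxed molecules of the two sides. Next stands a reaction energy of -38.7 kcal/mol at PBE0-D3(BJ)/def2-TZVP//B3LYP-D3(BJ)/def2-SVP in the gas phase, in electronic energy, between the separate, relaxed molecules of the two sides. The sequence closes with a reaction energy of -39.7 kcal/mol at ωB97M-V/def2-TZVP//B3LYP-D3(BJ)/def2-SVP in the gas phase, in electronic energy, between the separate, relaxed molecules of the two sides and a reaction energy of -38.5 kcal/mol at ωB97X-D/6-311+G(d,p)//B3LYP-D3(BJ)/def2-SVP in the gas phase, in electronic energy, between the separate, relaxed molecules of the two sides.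

Each single point can now be set beside the geometry's own level, barrier by barrier. For the opening single point, in electronic energy in the gas phase, the change from B3LYP-D3(BJ)/def2-SVP to B3LYP-D3(BJ)/6-31G(d)//B3LYP-D3(BJ)/def2-SVP moves the barrier, counted from the separated molecules, by 0.6 kcal/mol: the two values count as about the same. For the second, in electronic energy in the gas phase, the change from B3LYP-D3(BJ)/def2-SVP to M06-2X/6-31G(d)//B3LYP-D3(BJ)/def2-SVP raises the barrier, counted from the separated molecules, by 2.1 kcal/mol. The third comparison is this one: in electronic energy in the gas phase, the change from B3LYP-D3(BJ)/def2-SVP to PBE0-D3(BJ)/def2-TZVP//B3LYP-D3(BJ)/def2-SVP raises the barrier, counted from the separated molecules, by 4.3 kcal/mol. For the fourth, in electronic energy in the gas phase, the change from B3LYP-D3(BJ)/def2-SVP to ωB97M-V/def2-TZVP//B3LYP-D3(BJ)/def2-SVP raises the barrier, counted from the separated molecules, by 7.1 kcal/mol. For the fifth, in electronic energy in the gas phase, the change from B3LYP-D3(BJ)/def2-SVP to ωB97X-D/6-311+G(d,p)//B3LYP-D3(BJ)/def2-SVP raises the barrier, counted from the separated molecules, by 6.4 kcal/mol.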